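`[CH:9]#[N+:6][NH-:4].C/[CH:1]=[CH:5]/CO`

Notes to self on what "the barrier" of this cycloaddition means. Two bonds have to be made: C9-C5 forms and N4-C1 forms. That joins the two ends of `[CH:9]#[N+:6][NH-:4]` to the two alkene carbons of `C/[CH:1]=[CH:5]/CO`. C5-C1 drops to a single bond, and C9-N6 drops to a double bond. The reacting atoms form a ring of five atoms at the transition state, and the product `C[C@@H:1]1[NH:4][N:6]=[CH:9][C@H:5]1CO` keeps that ring, with the methyl group on C1 and the hydroxymethyl group on C5.

There is one saddle point, yet several numbers can be quoted for it. How high is it, in which kind of energy, and counted from where? Convention to begin with: what follows is electronic energy at ωB97M-V/def2-TZVP on geometries from B3LYP-D3(BJ)/def2-SVP in the gas phase wherever nothing else is named, with each barrier counted from the separated molecules.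

In that convention the calculation gives a barrier in electronic energy above the separated molecules at ωB97M-V/def2-TZVP//B3LYP-D3(BJ)/def2-SVP in the gas phase that comes to 8.4 kcal/mol. This is my reference number.

Now the kind of energy, one rung at a time. With the vibrational ground state included I get a barrier in electronic energy with zero-point energy above the separated molecules at ωB97M-V/def2-TZVP//B3LYP-D3(BJ)/def2-SVP in the gas phase that comes to 10.1 kcal/mol. The thermal rung comes out as a barrier in enthalpy above the separated molecules at ωB97M-V/def2-TZVP//B3LYP-D3(BJ)/def2-SVP in the gas phase that comes to 9.2 kcal/mol. What does the free energy do? On the geometry level itself, going from electronic energy to free energy (harmonic, 1 atm) at B3LYP-D3(BJ)/def2-SVP in the gas phase raises the barrier, counted from the separated molecules, by 13.4 kcal/mol. The corresponding number to quote is a barrier in free energy (harmonic, 1 atm) above the separated molecules at ωB97M-V/def2-TZVP//B3LYP-D3(BJ)/def2-SVP in the gas phase that comes to 21.8 kcal/mol.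

Next, the soft vibrations. In the treatment after Grimme each vibration gets an entropy between that of a harmonic oscillator and that of a free rotor, sliding toward the rotor as the vibration gets softer, while zero-point energy and enthalpy stay harmonic. Applied to this saddle point it yields a barrier in free energy (low modes after Grimme, 1 atm) above the separated molecules at ωB97M-V/def2-TZVP//B3LYP-D3(BJ)/def2-SVP in the gas phase that comes to 22.0 kcal/mol. Then the standard state: changing it leaves me with a barrier in free energy (low modes after Grimme, 1 M) above the separated molecules at ωB97M-V/def2-TZVP//B3LYP-D3(BJ)/def2-SVP in the gas phase that comes to 20.1 kcal/mol.

Now the other question: where does the count start? Two molecules meet here, and the count can begin at another point than the one used up to now. With the other starting point, the computed value is a barrier in electronic energy above the complex of the two partners at ωB97M-V/def2-TZVP//B3LYP-D3(BJ)/def2-SVP in the gas phase that comes to 15.7 kcal/mol. The free energy from the same zero, with the Grimme treatment, is a barrier in free energy (low modes after Grimme, 1 M) above the complex of the two partners at ωB97M-V/def2-TZVP//B3LYP-D3(BJ)/def2-SVP in the gas phase that comes to 17.7 kcal/mol. How far apart do the two zeros lie on the geometry level? There, counted from the complex of the two partners the barrier in electronic energy at B3LYP-D3(BJ)/def2-SVP in the gas phase is 10.3 kcal/mol higher than counted from the separated molecules. One caution: in a basis of this size each partner borrows the other's basis functions once the two are close, which lowers the complex and the transition state by a few kcal/mol against the separated molecules (basis-set superposition).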